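I have an azide and a nitrile on the left and one ring on the right: what do I read off the drawing, and what does a reaction energy for such a step look like?

Start with the drawing: `CC(C)[N:3]=[N+:4]=[N-:6].FC(F)(F)[C:9]#[N:2]>>CC(C)[n:3]1[n:4][n:6][n:2][c:9]1C(F)(F)F`.

As drawn, from left to right, this step is a 1,3-dipolar cycloaddition of an organic azide to a cyano group.

On the left stand two molecules. The azide `CC(C)[N:3]=[N+:4]=[N-:6]` is a chain of three nitrogens, N3, N4 and N6: an isopropyl group sits on N3, the formal positive charge on N4 and the formal negative charge on N6. The nitrile `[N:2]#[C:9]C(F)(F)F` carries a trifluoromethyl group on C9, and C9 is joined to N2 by a triple bond. N2 is the end of that molecule and bears no substituent.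

On the right stands one molecule, `CC(C)[n:3]1[n:4][n:6][n:2][c:9]1C(F)(F)F`, a tetrazole: a five-membered ring of four nitrogens and one carbon. Two bonds are new on this side. N3-C9 joins the nitrogen that bears the isopropyl group to the carbon that bears the trifluoromethyl group, and N6-N2 joins the end of the azide chain to the nitrile nitrogen. No pair of atoms bonded on the left stands apart on the right. What is gone is the triple bond of the nitrile: C9-N2 is a ring bond in the product, as is N4-N6. The formal charges on N4 and N6 are gone as well.

A reaction energy here is the product side's energy less the reactant side's, taken between the separate, relaxed molecules of the two sides; the class is one in which two molecules become one; a single level serves throughout, B3LYP-D3(BJ)/def2-SVP in the gas phase, for geometries and harmonic frequencies too; free energies are for ideal gases at 298.15 K, each species at 1 atm; the entropy term of a correction is minus that temperature times the change of entropy, so a loss of entropy gives it a plus sign. In electronic energy the reaction energy is -40.3 kcal/mol, in free energy -23.4 kcal/mol: this step's correction comes to +16.9 kcal/mol. +13.9 kcal/mol is the entropy term by itself: two freely moving molecules have become one, which trades translation and rotation for vibration; zero-point energy and thermal enthalpy make up the other +3.0 kcal/mol of the correction. Class aside, over 30,148 computed steps in which two molecules become one, none larger than 28 non-hydrogen atoms, the corrections have their median at +18.1 kcal/mol; +16.0 kcal/mol to +19.8 kcal/mol holds four in five; for a step whose class is not counted, that gives the rule by the count of molecules: electronic reaction energy plus 18.1 kcal/mol, margin 2.1 kcal/mol. That margin comes from the classes counted, most of them cycloadditions, and does not hold for every class: many steps that join two molecules add only about 15 kcal/mol. Narrowed to this class (31 counted steps) the median correction is +17.5 kcal/mol and four in five fall between +16.9 kcal/mol and +18.2 kcal/mol; this step lies at the lower end of that range. With the class known, add 17.5 kcal/mol to a further step's electronic reaction energy to get the one in free energy, with a margin of 0.7 kcal/mol, and at least four in five of the counted corrections lie that near the median; the two margins come from how far the corrections scatter; the error of the level itself is in neither. Worked on this step, the rule by the count of molecules gives -22.2 kcal/mol; the calculation has -23.4 kcal/mol; the two lie 1.2 kcal/mol apart, inside the count's margin of 2.1 kcal/mol. The class's rule yields -40.3 kcal/mol plus 17.5 kcal/mol, that is -22.8 kcal/mol, and leaves 0.6 kcal/mol to the computed -23.4 kcal/mol: inside the class's margin of 0.7 kcal/mol; of the two the class's rule lands nearer.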